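Begin with the ring of atoms in which the bonds change, and take the reaction as drawn: `Cl[C:7]#[N+:2][O-:8].CC(=O)[C:6]1=[CH:3]C(=O)C=CC1=O>>CC(=O)[C@@:6]12C(=O)C=CC(=O)[C@@H:3]1[C:7](Cl)=[N:2][O:8]2`. Which atoms make up that ring? At the saddle point the reacting atoms form a ring of five: C7, N2 and O8 from one partner, C6 and C3 from the other.

Now look at each partner in turn. One is the nitrile oxide `[O-:8][N+:2]#[C:7]Cl`. You read along it from the chlorine to C7, then over a triple bond to N2, which bears a formal positive charge, and on to O8, which bears a formal negative charge. The two ends of the unit C7, N2, O8 are therefore C7 and O8. The other partner is the acetyl benzoquinone `CC(=O)[C:6]1=[CH:3]C(=O)C=CC1=O`, a six-membered ring with two ring carbonyl groups and two ring double bonds. C6 carries the acetyl group, C3 carries a hydrogen, and a double bond joins the two.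

Which end meets which carbon? The product answers that: `CC(=O)[C@:6]12[O:8][N:2]=[C:7](Cl)[C@H:3]1C(=O)C=CC2=O`. Two bonds form in this step: C7-C3 and O8-C6. What happens to the bonds that were there? C7-N2 drops to a double bond, and C3-C6 drops to a single bond. The chlorine stays on C7 and the acetyl group stays on C6. The second ring double bond and both ring carbonyl groups stand in the product as they stood in the quinone. The new ring shares C3-C6 with the six-membered ring and holds the oxygen and the nitrogen side by side.

How high is the pass that leads to this product?

Each number in a solvent rests on single points at the gas-phase geometries, in electronic energy at B3LYP-D3(BJ)/def2-SVP, and is set against the gas phase; the barrier is counted from the complex of the two partners; up to 0.5 kcal/mol counts as about the same. For this step the calculation gives a barrier of 6.2 kcal/mol in the gas phase. In acetonitrile the conductor-like model raises the barrier by 0.6 kcal/mol and SMD raises it by 0.5 kcal/mol: the second counts as about the same as in the gas phase. In toluene the conductor-like model raises the barrier by 0.3 kcal/mol and SMD raises it by 0.5 kcal/mol: both count as about the same as in the gas phase. In the conductor-like model the barrier comes out about the same in acetonitrile and in toluene: 0.3 kcal/mol apart. The charges are IAO charges. The labelled atoms are C7, N2 and O8 of the nitrile oxide and C6 and C3 of the quinone ring, and at them C7-C3 and O8-C6 form, C7-N2 drops to a double bond and C3-C6 drops to a single bond. The labelled atoms bear 0.19 e less charge, whatever its sign, at the transition state than at the reactant end of the path. Take 100 steps computed alike whose labelled atoms bear over 0.10 e less charge, signs aside, at the transition state: acetonitrile in the conductor-like model lowers the barrier in 31 of them, leaves it about the same in 36 and raises it in 33; this step is among the 33 with the higher barrier; in SMD acetonitrile leaves this step's barrier about the same.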